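`C[C:3]1=[CH:7][CH:4]=[CH:5]C1.FC(F)(F)[CH:6]=[O:8]`

In both reactions the same aldehyde, `[O:8]=[CH:6]C(F)(F)F`, adds to a cyclopentadiene ring, and the same atoms react. The four diene carbons are C3, C7, C4 and C5. C3 and C5 are both joined to the ring's methylene carbon, which takes part in none of the bond changes. On the aldehyde, C6 is the carbonyl carbon, bearing the trifluoromethyl group, and O8 is the carbonyl oxygen. Two bonds form, C3-C6 and C5-O8. C7-C4 rises to a double bond, and C3-C7, C4-C5 and C6-O8 each drop to a single bond. The reacting atoms form a ring of six atoms, and the transition state is exo in both reactions.

The one change is the group on C3: the methyl member starts from `C[C:3]1=[CH:7][CH:4]=[CH:5]C1`, the methoxy member from `CO[C:3]1=[CH:7][CH:4]=[CH:5]C1`. The methyl group joins the ring through carbon, the methoxy group through oxygen. The group therefore stands directly on an atom that gains a bond. In each product C3 has four neighbours that are not hydrogen: the group, the methylene carbon, C7 and C6. What does this exchange do to the barrier, what does it do at the transition state, and where does each reaction end?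

What follows is electronic energy at ωB97M-V/def2-TZVP on geometries from B3LYP-D3(BJ)/def2-SVP in the gas phase wherever nothing else is named, with each barrier counted from the separated molecules. For the barrier, from the methyl member to the methoxy member the barrier in electronic energy above the separated molecules at ωB97M-V/def2-TZVP//B3LYP-D3(BJ)/def2-SVP in the gas phase goes up by 2.5 kcal/mol, from 13.9 kcal/mol to 16.4 kcal/mol.

Next come the two transition states. By bond order is meant the Wiberg bond order in the IAO basis, by charge the IAO charge, at B3LYP-D3(BJ)/def2-SVP. The bond to ask about is C3-C6, the new bond at the carbon that carries the group, and then C5-O8 at the other end of the diene. How far has each bond come in the two members, and what charge sits on the reacting atoms? In the calculation, the two members are about the same in the share of its change in bond order that C3-C6 has made, the share of its change in bond order that C5-O8 has made, the charge on C5 and the charge on O8, all at the transition state. At the carbon that carries the group, the charge on C3 at the transition state of the methyl member, 0.02 e, is more negative than that at the transition state of the methoxy member, 0.20 e. C6, at the other end of C3-C6, holds 0.08 e on C6 at the transition state of the methyl member, beside 0.06 e on C6 at the transition state of the methoxy member. Along the path, the transition state is central in both members.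

Each reaction closes a bridged bicyclic product, `C[C@]12C=C[C@H](C1)O[C@@H]2C(F)(F)F` and `CO[C@]12C=C[C@H](C1)O[C@@H]2C(F)(F)F`. For the end of the step, the reaction energy in electronic energy between the separate, relaxed molecules of the two sides at ωB97M-V/def2-TZVP//B3LYP-D3(BJ)/def2-SVP in the gas phase for the methoxy member, -15.5 kcal/mol, is higher than that for the methyl member, -20.4 kcal/mol. Returning to the barriers, the geometries' own functional gives a second pair of values: the barrier in electronic energy above the separated molecules at B3LYP-D3(BJ)/def2-SVP in the gas phase for the methyl member, 8.6 kcal/mol, is lower than that for the methoxy member, 10.9 kcal/mol.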